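`n1c(C(O)=O)c(nc2c[c:10]([c:2](-[n:3]3[cH:5]cn[c:7]3[CH3:6])[cH:9]c12)[N+:4](=[O:1])[O-])O`

The part that moves is N3-C2, the single bond that hangs an imidazole ring by its nitrogen from the benzo ring of a quinoxaline. A carboxylic acid and a hydroxyl group sit on the other ring of the quinoxaline, away from this bond, and a nitro group sits on C10.

`n1c(C(O)=O)c(nc2c[c:10]([c:2](-[n:3]3[cH:5]cn[c:7]3[CH3:6])[cH:9]c12)[N+:4](=[O:1])[O-])O`

No bond forms or breaks: this is a rotation about the bond between two aromatic rings, through the plane. Turning the bond carries the imidazole ring past both edges of the benzo ring. Next to the axis, C5 bears a hydrogen, C7 bears a methyl group, C9 bears a hydrogen and C10 bears a nitro group. In the flat form C7 lines up with C9, and C5 with C10. The neural network potential OrbMol v2 gave coordinates and energies.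

The forecaster, with only the drawing and the motion to go on, took the methyl group on C7 and the nitro group on C10 as the bulky pair around the bond, with H5 and H9 as the lighter neighbours. The rings were pictured far from coplanar at the start, as both groups could not fit near the plane and conjugation from an azole nitrogen into an electron-poor ring seemed too weak to resist, though the forecaster stopped a little short of perpendicular, thinking that O1 might attract the slightly acidic H5. In the flat form the forecaster saw the methyl group pressing on H9 and H5 pressing on the nitro group. The nitro group was expected to rotate out of the ring plane to ease its contact, giving up its conjugation with the ring. Splayed bond angles at C2 and N3, along with a methyl rotation staggering against H9, were to relieve the other contact. The forecaster then added the cost of the methyl group against H9 to the nitro rotation and the H5 contact, took off something for regained conjugation between the rings, and committed to a figure.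

Here is what the calculation found. How far do the rings turn? The twist about N3-C2 passes from about 75° through 0° in the transition structure to about 75°. At the saddle point the torsion angle C7-N3-C2-C10 comes to 180°. The guess for the twist at the start, 70°, lay about 5° too narrow. The potential was fitted to ωB97M-V with def2-TZVPD.

Where do the atoms meet in the passage? On the edge where C7 faces C9, the closest contact at the transition state is H6···H9 at 2.00 Å. At the saddle point, where C5 meets C10, H5···N4 is down to 2.17 Å. The group joined through C10-N4 turns as well. What does the bond itself do? At the saddle point N3-C2 is 1.42 Å; it is 1.41 Å in the form it leaves and 1.41 Å in the form it reaches. The angle C7-N3-C2 is 127° in the form it leaves, 128° at the saddle point and 127° in the form it reaches.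

What does the passage cost? Gas-phase electronic energy is meant, counted from the first minimum, save where noted. The passage takes a barrier of 10.5 kcal/mol in electronic energy. The barrier rests on a single initial conformer. The guess for the barrier in electronic energy, 11.0 kcal/mol, came out 0.5 kcal/mol too high. Alongside it stands a free energy barrier of 12.0 kcal/mol at 298 K (Grimme's treatment of low modes). Do the two ends differ? End minus start is 0.0 kcal/mol in electronic energy, too little to call one the lower. In free energy at 298 K the end lies at 0.1 kcal/mol against the start. The passage with C7 facing C10 was not computed.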